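On the left of `C[O:6][C:7](C)(C)[CH2:5][O:3]N>>C[O:6][CH2:5][C:7](C)(C)[O:3]N`, a methoxy group sits on the carbon C7, which also bears two methyl groups, and an amino group, linked through the oxygen O3, sits on the neighbouring methylene carbon C5. This step is classed by the bonds that change in it: two carbon-oxygen bonds form and two carbon-oxygen bonds break; the other members are steps that start from one molecule, taken from two public data sets and computed anew, that share this pattern. Membership goes by the changing bonds and by which of them share an atom, not by what else the molecule bears; the largest member has 9 non-hydrogen atoms. The reactant `C[O:6][C:7](C)(C)[CH2:5][O:3]N` is an open chain that runs from the methyl group on O6 through C7, C5 and O3 to the nitrogen. Every atom is neutral as drawn, in reactant and product. C7 bears two methyl groups and no hydrogen, while C5 bears two hydrogens. O6 carries a methyl group, and O3 carries the nitrogen of the amino group. The four atoms C5, C7, O3 and O6 carry every change of bond. C7-O6 breaks. C5-O3 breaks. C7-O3 forms. C5-O6 forms. At the saddle point, these four reacting atoms form a ring of four atoms. In the product `C[O:6][CH2:5][C:7](C)(C)[O:3]N`, the new bonds place the methoxy oxygen O6 on the methylene carbon C5 and the oxygen O3, with its amino group, on C7, beside that carbon's two methyl groups. Electronic energies in the gas phase, barriers from the minimum at the reactant end of the path; both levels on geometries from B3LYP-D3(BJ)/def2-SVP. From B3LYP-D3(BJ)/def2-SVP to ωB97M-V/def2-TZVP this step's barrier goes from 74.0 kcal/mol to 80.2 kcal/mol: by +6.2 kcal/mol. Its class, 127 steps computed alike, has a median of +3.4 kcal/mol for that change, with eight of ten from +0.9 kcal/mol to +5.3 kcal/mol: this step lies over the upper end of that span. What carries over to a next step computed alike is the barrier at B3LYP-D3(BJ)/def2-SVP plus the class's median, with an allowance of 2.5 kcal/mol, as an estimate of the barrier at ωB97M-V/def2-TZVP: of the steps counted, eight of ten or more bear that out. Left as it stands, this step's 74.0 kcal/mol at B3LYP-D3(BJ)/def2-SVP lies 6.2 kcal/mol from its barrier at ωB97M-V/def2-TZVP; adding the median gives 77.4 kcal/mol and leaves 2.8 kcal/mol: outside the allowance. This step is itself among the 127 steps counted.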